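Start with what sits where in `CC[N:1]=[N+:5]=[N-:6]` and `COC[C:3]#[CH:4]`. The azide chain runs N1, N5, N6. N1 carries the ethyl group, N5 stands in the middle with a formal positive charge, and N6 at the other end carries no substituent and a formal negative charge. In the alkyne, C3 carries the methoxymethyl group, and C4 at the end of the triple bond carries one hydrogen.

Which new bonds can the two molecules make? Each end of the azide chain has to bond to one alkyne carbon, and two pairings exist. In the one, N1-C4 forms and N6-C3 forms: `CC[N:1]=[N+:5]=[N-:6].COC[C:3]#[CH:4]>>CC[n:1]1[n:5][n:6][c:3](COC)[cH:4]1`. The carbon with the methoxymethyl group then stands at the terminal nitrogen, and the product is `CC[n:1]1[cH:4][c:3](COC)[n:6][n:5]1`. This is the path named substituted carbon at terminal nitrogen. In the other pairing, N1-C3 forms and N6-C4 forms: `CC[N:1]=[N+:5]=[N-:6].COC[C:3]#[CH:4]>>CC[n:1]1[n:5][n:6][cH:4][c:3]1COC`. Now the carbon with the methoxymethyl group stands at N1, and the product is `CC[n:1]1[n:5][n:6][cH:4][c:3]1COC`. This is the path named substituted carbon at substituted nitrogen. Each product holds a ring of five atoms, with N1, N5, N6, C3 and C4 in it.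

Which pairing should have the lower barrier? The forecaster reasoned that two weak effects would oppose each other here. The forecaster reasoned that the methoxymethyl group would polarize the triple bond slightly. It reasoned that C4 would then be the somewhat better partner for N6 and that C3 would be the better partner for N1. That bias should nudge the addition toward the pairing of C3 with N1. The forecaster argued that the other effect would pull the opposite way, since C3 next to N1 would bring two alkyl groups together in the forming ring. Putting C3 at N6 should keep them apart. The forecaster judged that both groups were too small and flexible for either effect to be large. The forecaster expected that the two barriers would come out about the same, with the substituted carbon at terminal nitrogen path slightly below the other.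

Unless something else is named, barriers are counted from the separated molecules and given in electronic energy, in the gas phase, at ωB97M-V/def2-TZVP//B3LYP-D3(BJ)/def2-SVP. The blind forecast that the two barriers would come out about the same does not hold: the barrier in electronic energy above the separated molecules at ωB97M-V/def2-TZVP//B3LYP-D3(BJ)/def2-SVP in the gas phase on the substituted carbon at terminal nitrogen path, 18.0 kcal/mol, is higher than that on the substituted carbon at substituted nitrogen path, 16.9 kcal/mol. On the size of the gap, the blind forecast of 0.6 kcal/mol for the gap between the two barriers in electronic energy above the separated molecules at ωB97M-V/def2-TZVP//B3LYP-D3(BJ)/def2-SVP in the gas phase came out 0.5 kcal/mol too small.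

What separates the two paths in the calculation? The barrier in electronic energy above the separated molecules at ωB97M-V/def2-TZVP//B3LYP-D3(BJ)/def2-SVP in the gas phase of the substituted carbon at terminal nitrogen path lies 1.1 kcal/mol above that of the substituted carbon at substituted nitrogen path. The substituted carbon at substituted nitrogen path is favoured over the substituted carbon at terminal nitrogen path, of the paths computed.

How far have the new bonds come at each saddle point? At the transition state of each path, the reacting atoms form a ring of five atoms. The bond orders are of Wiberg's kind, in the IAO basis and the charges are IAO charges, at B3LYP-D3(BJ)/def2-SVP. For the pairing of N1 with C3, N1-C3 stands at 21% of its change in bond order at the transition state of the substituted carbon at substituted nitrogen path, and N6-C4 stands at 23% of its change in bond order. N6-C4 and N1-C3 are about equally far along at the transition state of the substituted carbon at substituted nitrogen path. The other pairing is next. N1-C4 stands at 22% of its change in bond order at the transition state of the substituted carbon at terminal nitrogen path, and N6-C3 stands at 20% of its change in bond order. N1-C4 and N6-C3 are about equally far along at the transition state of the substituted carbon at terminal nitrogen path. As to where along the path the saddle points stand, the transition state is early in both paths.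

What of the charges at the two ends of the azide chain? The two paths are about the same in the charge on N1 and the charge on N6, all at the transition state. The alkyne carbons remain to be read. The pairing of N1 with C3 has C3 with a charge of -0.03 e at the transition state of the substituted carbon at substituted nitrogen path and C4 with a charge of -0.22 e. The pairing of N1 with C4 has C3 with a charge of -0.06 e at the transition state of the substituted carbon at terminal nitrogen path and C4 with a charge of -0.21 e.

What of the two products? The reaction energy in electronic energy between the separate, relaxed molecules of the two sides at ωB97M-V/def2-TZVP//B3LYP-D3(BJ)/def2-SVP in the gas phase on the substituted carbon at substituted nitrogen path, -77.7 kcal/mol, and that on the substituted carbon at terminal nitrogen path, -76.8 kcal/mol, are about the same.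

One more comparison concerns the same two saddle points. The barrier in electronic energy above the separated molecules at B3LYP-D3(BJ)/def2-SVP in the gas phase on the substituted carbon at terminal nitrogen path, 12.4 kcal/mol, is higher than that on the substituted carbon at substituted nitrogen path, 10.2 kcal/mol.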